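How high is the barrier for this step, and what does its transition state look like?

Let us take it slowly, and start with a forecaster who worked blind. The forecaster could see the drawn structures and the bonds that change, and it saw no number from the calculation.

Here is the step as drawn: `c1ccc([N+:6](=[CH2:2])[O-:7])cc1.CC(=O)[C:3](C)=[CH2:5]>>CC(=O)[C@@:3]1(C)[O:7][N:6](c2ccccc2)[CH2:2][CH2:5]1`. As drawn, from left to right, this step is a 1,3-dipolar cycloaddition of a nitrone to an alkene. Partner A is `[CH2:2]=[N+:6]([O-:7])c1ccccc1`, which bears C2, N6 and O7, and partner B is `[CH2:5]=[C:3](C)C(C)=O`, which bears C3 and C5. Partner A has N6 bonded to the phenyl ring, double-bonded to C2 and single-bonded to O7, with a formal positive charge on N6 and a formal negative charge on O7. Partner B has C3 carrying a methyl and the acetyl group, and C3 is double-bonded to the methylene end C5. Two bonds form, C2-C5 and O7-C3. C2-N6 drops to a single bond, and C5-C3 drops to a single bond. The product `CC(=O)[C@:3]1(C)[CH2:5][CH2:2][N:6](c2ccccc2)[O:7]1` has a ring of five atoms: O7, N6, C2, C5 and C3.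

Now the reasoning from those structures alone. The forecaster reasoned that the alkene of partner B was electron poor, so C2 would lead the attack. It expected that attack to fall on C5, the unsubstituted end. The forecaster thought that O7 would have the harder task in reaching C3, a carbon bearing a methyl and the acetyl group. O7-C3 should therefore stay clearly longer than C2-C5 at the transition state. Both bonds should still be far from their final single-bond lengths. The forecaster guessed a value for each of the two lengths. The forecaster concluded that the transition state would be central. The forecaster reasoned that joining two molecules into one would add an entropic cost to the electronic barrier. The methyl on C3 should also slow the approach of O7. The forecaster guessed a free-energy barrier from these two costs.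

Now to the calculation, beginning with the height of the climb. Here the level is ωB97M-V/def2-TZVP//B3LYP-D3(BJ)/def2-SVP in the gas phase, energies are told in free energy (low modes after Grimme, 1 atm) and a barrier is measured from the separated molecules, save where something else is named. With the saddle point and the minima on both sides kept as optimised at B3LYP-D3(BJ)/def2-SVP, the barrier in free energy (low modes after Grimme, 1 atm) above the separated molecules in the gas phase comes to 13.6 kcal/mol at B3LYP-D3(BJ)/def2-SVP, 19.2 kcal/mol at M06-2X/6-311+G(d,p), 16.6 kcal/mol at M06-2X/6-31G(d), 22.0 kcal/mol at ωB97X-D/def2-TZVP and 20.7 kcal/mol at ωB97M-V/def2-TZVP. The blind forecast of 24.0 kcal/mol for the barrier in free energy (low modes after Grimme, 1 atm) above the separated molecules at ωB97M-V/def2-TZVP//B3LYP-D3(BJ)/def2-SVP in the gas phase came out 3.3 kcal/mol too high.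

Next comes the cost of bending each partner into its shape at the saddle point. The electronic distortion energy of partner A at B3LYP-D3(BJ)/def2-SVP in the gas phase, 8.9 kcal/mol, and that of partner B, 9.2 kcal/mol, are about the same. Set beside these stands an electronic interaction energy of -20.1 kcal/mol between the two distorted partners at the transition state at B3LYP-D3(BJ)/def2-SVP in the gas phase. The frontier orbitals of the two partners are the next thing to look at. The gap from the HOMO of partner B to the LUMO of partner A at B3LYP-D3(BJ)/def2-SVP, 5.3 eV, is larger than the gap from the HOMO of partner A to the LUMO of partner B at B3LYP-D3(BJ)/def2-SVP, 4.6 eV.

What sort of path is this, and where does it end? Along the path the bonds change in one stage. At its end lies the product, with a -21.1 kcal/mol reaction energy between the separate, relaxed molecules of the two sides, in free energy (low modes after Grimme, 1 atm) at ωB97M-V/def2-TZVP//B3LYP-D3(BJ)/def2-SVP in the gas phase.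

Let us go back to the saddle point and look at its geometry. The optimised structure shows a single imaginary frequency of 339i cm-1. C2-C5 makes up 82% of the stretching of the two forming bonds in the imaginary mode, and O7-C3 makes up 18% of the stretching of the two forming bonds in the imaginary mode. For the new carbon-carbon bond, the calculation has C2-C5 measuring 2.09 Å at the transition state. The forecast of 2.15 Å for C2-C5 came out 0.06 Å too long, which counts as a hit. For the new carbon-oxygen bond, the same structure has O7-C3 measuring 2.37 Å. The forecast of 2.35 Å for O7-C3 came out 0.02 Å too short, which counts as a hit. The finished ring has C2-C5 measuring 1.53 Å at the product end of the path and O7-C3 measuring 1.46 Å.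

Lengths are one measure, and bond orders give a second. By bond order is meant the Wiberg bond order in the IAO basis, by charge the IAO charge, at B3LYP-D3(BJ)/def2-SVP. The saddle point carries a C2-C5 bond order of 0.43 at the transition state and an O7-C3 bond order of 0.21. Among the bonds already drawn, the same structure has a C2-N6 bond order of 1.33, a C5-C3 bond order of 1.48 and an N6-O7 bond order of 1.24.

How far have the two new bonds come by this point? C2-C5 stands at 42% of its change in bond order, and O7-C3 stands at 22% of its change in bond order. Along the path C2-C5 changes before O7-C3. The two forming bonds have made 32% of their change in bond order on average at the transition state. The blind forecast that the transition state would be central does not hold: the transition state is early.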